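Question: which bonds are new and which are gone on the product side of `C/[N:1]=[C:4](\C)[CH-:6][N+:3]#[C:9]C(F)F>>C[n:1]1[c:4](C)[cH:6][n:3][c:9]1C(F)F`, and what sits at the reacting atoms?

As drawn, from left to right, this step is a ring closure of a C-imidoyl nitrile ylide to an imidazole.

C9, the carbon end of the triple bond to N3, carries a difluoromethyl group. N1, the atom that C9 joins, carries a methyl group and stands in a double bond to C4, which carries a methyl group of its own. C6 links C4 to N3; it is a CH carbon with a formal negative charge, and its neighbour N3 has a formal positive charge. The reacting chain runs N1, C4, C6, N3, C9.

The product is a neutral imidazole, a five-membered ring of three carbons and two nitrogens. On the product side C9-N1 is the one new bond, and it joins the two ends of the chain. No bond between two atoms is gone. With the bonds of the ring written as localised, C4-N1 drops to a single bond, C6-C4 rises to a double bond, and C9-N3, triple in the reactant, is a double bond in the ring. The formal charges on C6 and N3 are gone.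

One set of geometries, optimised at B3LYP-D3(BJ)/def2-SVP, serves both levels; a reaction energy is the difference between the reactant and the product, each at its lowest located minimum; the energies are electronic, in the gas phase. The reaction energy of this step is -69.4 kcal/mol at M06-2X/def2-TZVP, -70.6 kcal/mol at ωB97M-V/def2-TZVP; the shift is -1.2 kcal/mol. Within the class, over 43 counted steps, the same change of level shifts the reaction energy by -1.8 kcal/mol in the median, by -2.5 kcal/mol to -1.3 kcal/mol in eight of ten; this step, one of those counted, lies over that span. On a further step of the class, the estimate of the reaction energy at ωB97M-V/def2-TZVP is the value at M06-2X/def2-TZVP less 1.8 kcal/mol, usually to within 0.7 kcal/mol, that span's farthest reach from its median; the margin is on the shift between the two levels alone, not on how accurate either level is. On this step: -69.4 kcal/mol less 1.8 kcal/mol gives -71.2 kcal/mol; the calculation at ωB97M-V/def2-TZVP has -70.6 kcal/mol; the difference, 0.6 kcal/mol, is inside the margin; since the margin is the span's longer side, a step beyond the end nearer the median can still lie inside it.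

How often such an estimate holds was counted on some computed cases of the class; for further cases it may hold less often.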